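Three bonds are drawn to change in `CC[S@@:4]([CH2:3][CH3:6])=[N:5]C(=O)C(C)C>>[CH2:6]=[CH2:3].CC[S:4][NH:5]C(=O)C(C)C`: H6-N5 forms, while H6-C6 and C3-S4 break. C3 and C6 are the two carbons of one ethyl group on S4, H6 is bonded to C6, and N5 is bonded to S4 and to the carbonyl carbon of the acyl group. C6-C3 gains double-bond character in the ethene that leaves, S4-N5 drops from a double to a single bond, and the other ethyl group stays on S4. The step drawn here, read from left to right, is a syn elimination of a sulfilimine over five centres, the nitrogen taking the beta hydrogen, giving an alkene and a sulfenamide.

For the one saddle point of this step, what is the barrier? In which kind of energy is it quoted, and from which starting point is it counted? How far does the number move from one choice to the next?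

The setting, unless another is named: electronic energy, ωB97M-V/def2-TZVP//B3LYP-D3(BJ)/def2-SVP, the gas phase, with a barrier measured from the reactant at its lowest located minimum. In the calculation, the climb to the saddle point comes out as a barrier of 35.9 kcal/mol above the reactant at its lowest located minimum, in electronic energy at ωB97M-V/def2-TZVP//B3LYP-D3(BJ)/def2-SVP in the gas phase. The first correction brings in the zero-point energy, and the saddle point then stands at a barrier of 32.0 kcal/mol above the reactant at its lowest located minimum, in electronic energy with zero-point energy at ωB97M-V/def2-TZVP//B3LYP-D3(BJ)/def2-SVP in the gas phase. Going from electronic energy to electronic energy with zero-point energy at B3LYP-D3(BJ)/def2-SVP in the gas phase lowers the barrier, counted from the reactant at its lowest located minimum, by 3.9 kcal/mol. The next kind is enthalpy, which places the saddle point at a barrier of 31.9 kcal/mol above the reactant at its lowest located minimum, in enthalpy at ωB97M-V/def2-TZVP//B3LYP-D3(BJ)/def2-SVP in the gas phase. For free energy, the computed value is a barrier of 31.3 kcal/mol above the reactant at its lowest located minimum, in free energy (harmonic, 1 atm) at ωB97M-V/def2-TZVP//B3LYP-D3(BJ)/def2-SVP in the gas phase. Read as a shift, going from electronic energy to free energy (harmonic, 1 atm) at B3LYP-D3(BJ)/def2-SVP in the gas phase lowers the barrier, counted from the reactant at its lowest located minimum, by 4.6 kcal/mol. The low modes can be treated another way, and that treatment yields a barrier of 31.7 kcal/mol above the reactant at its lowest located minimum, in free energy (low modes after Grimme, 1 atm) at ωB97M-V/def2-TZVP//B3LYP-D3(BJ)/def2-SVP in the gas phase.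

The standard state of a free energy for a dissolved species is the fixed reference concentration at which that species is counted. On that footing the harmonic treatment gives a barrier of 31.3 kcal/mol above the reactant at its lowest located minimum, in free energy (harmonic, 1 M) at ωB97M-V/def2-TZVP//B3LYP-D3(BJ)/def2-SVP in the gas phase. The other treatment of the low modes, on the same footing, gives a barrier of 31.7 kcal/mol above the reactant at its lowest located minimum, in free energy (low modes after Grimme, 1 M) at ωB97M-V/def2-TZVP//B3LYP-D3(BJ)/def2-SVP in the gas phase.

From where is the count begun? Each barrier so far starts from the zero named at the outset. A second starting point lies on the path itself. Counted from there, the calculation has a barrier of 34.0 kcal/mol above the minimum at the reactant end of the path, in electronic energy at ωB97M-V/def2-TZVP//B3LYP-D3(BJ)/def2-SVP in the gas phase.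

Where does the step lead? The path closes with a -1.6 kcal/mol reaction energy between the minima at the two ends of the path, in electronic energy at ωB97M-V/def2-TZVP//B3LYP-D3(BJ)/def2-SVP in the gas phase. The same path shows a -6.8 kcal/mol reaction energy between the minima at the two ends of the path, in electronic energy at B3LYP-D3(BJ)/def2-SVP in the gas phase.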